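`C=[C:5]([O:7][C:1](N)=[O:3])[CH3:4]`

I start with the ring of reacting atoms at the saddle point. It has six members: C1, O3, H4, C4, C5 and O7. I trace it on `C=[C:5]([O:7][C:1](N)=[O:3])[CH3:4]`. O7 links C5 to C1. C1 carries the carbonyl oxygen O3 and the amino group. C5 carries the methyl carbon C4, and C4 holds H4. C5 also holds a methylene end by a double bond, which stays outside the ring.

Now the bonds. O3-H4 forms. H4-C4 breaks. O7-C5 breaks. That frees two fragments. C4-C5 rises to a double bond, so C5 ends with a double bond on each side: `C=C=C`. C1-O7 rises to a double bond and C1-O3 drops to a single bond, so the two oxygens swap roles and the other fragment is `NC(=O)O`. I commit to that: one hydrogen moves across the ring, one carbon-oxygen bond is given up, one molecule becomes two.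

The saddle point and the minima on both sides of it were optimised at B3LYP-D3(BJ)/def2-SVP in the gas phase. Every other level is a single point on those geometries.

What is open? How high is the barrier at the level of the geometries? What do the other levels make of the same climb? How is the reaction energy placed at each level? By how much does each change of level move the barrier?

I need a convention before any number. Here, energies are given in electronic energy at B3LYP-D3(BJ)/def2-SVP in the gas phase, unless something else is named, and a barrier is counted from the minimum at the reactant end of the path.

Barriers next. For the climb, on the geometries optimised at B3LYP-D3(BJ)/def2-SVP, the saddle point's and those of the minima on both sides, the barrier in electronic energy above the minimum at the reactant end of the path in the gas phase comes to 67.4 kcal/mol at B3LYP-D3(BJ)/def2-SVP, 67.9 kcal/mol at B3LYP/def2-SVP, 69.2 kcal/mol at M06-2X/def2-TZVP and 68.1 kcal/mol at ωB97M-V/def2-TZVP.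

Then the reaction energies, in the same order of levels. Starting with the level of the geometries, the calculation finds a reaction energy of 25.0 kcal/mol in electronic energy between the minima at the two ends of the path at B3LYP-D3(BJ)/def2-SVP in the gas phase. Next comes a reaction energy of 23.8 kcal/mol in electronic energy between the minima at the two ends of the path at B3LYP/def2-SVP//B3LYP-D3(BJ)/def2-SVP in the gas phase. The third level yields a reaction energy of 23.6 kcal/mol in electronic energy between the minima at the two ends of the path at M06-2X/def2-TZVP//B3LYP-D3(BJ)/def2-SVP in the gas phase. The fourth has a reaction energy of 23.8 kcal/mol in electronic energy between the minima at the two ends of the path at ωB97M-V/def2-TZVP//B3LYP-D3(BJ)/def2-SVP in the gas phase.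

Now the shifts of the barrier, each taken against the level of the geometries. I keep the order. As computed, in electronic energy in the gas phase, the change from B3LYP-D3(BJ)/def2-SVP to B3LYP/def2-SVP//B3LYP-D3(BJ)/def2-SVP moves the barrier, counted from the minimum at the reactant end of the path, by 0.5 kcal/mol, which counts as about the same. I move on to the next level, where in electronic energy in the gas phase, the change from B3LYP-D3(BJ)/def2-SVP to M06-2X/def2-TZVP//B3LYP-D3(BJ)/def2-SVP raises the barrier, counted from the minimum at the reactant end of the path, by 1.8 kcal/mol. One level remains, and there in electronic energy in the gas phase, the change from B3LYP-D3(BJ)/def2-SVP to ωB97M-V/def2-TZVP//B3LYP-D3(BJ)/def2-SVP moves the barrier, counted from the minimum at the reactant end of the path, by 0.7 kcal/mol, which counts as about the same.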